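How far does the barrier of this step depend on the way it is calculated, and what do I allow for on the next step of its kind?

Start with what the drawing shows at the reacting atoms: `CC(C)Oc1ccc([CH2:2][c:4]2[n:1][o:5][c:6](=O)[o:7]2)cc1>>CC(C)Oc1ccc([CH2:2][N:1]=[C:4]=[O:7])cc1.O=[C:6]=[O:5]`. The step drawn here, read from left to right, is a loss of carbon dioxide from a dioxazolone to an isocyanate (the Lossen type).

The reactant has two rings joined by a methylene group. The dioxazolone ring has five atoms, running C4, N1, O5, C6, O7 and back to C4. C4 lies between N1 and O7 and bears one group outside the ring, the methylene carbon C2. C2 has two hydrogens and links C4 to a benzene ring, and that benzene ring bears an isopropoxy group para to C2. N1 is bonded to C4 and O5 and bears nothing else. C6 lies between the two ring oxygens, O5 and O7, and bears a carbonyl oxygen outside the ring.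

Now take the bonds one at a time, by their labels. The bond from the methylene carbon to the ring, C2-C4, breaks. Inside the ring, N1-O5 breaks. C6-O7 breaks as well. The new bond is C2-N1, which puts the methylene carbon on nitrogen. C4-O7 rises to a double bond. O5-C6 rises to a double bond.

The products hold no dioxazolone ring. N1 now bears C2 and is doubly bonded to C4, and C4 bears O7 by a double bond: this is the isocyanate group on the methylene carbon. C6 now bears O5 and its carbonyl oxygen, both by double bonds, as a molecule of carbon dioxide.

Geometries from B3LYP-D3(BJ)/def2-SVP; on them electronic energies in the gas phase, barriers from the reactant at its lowest located minimum. At B3LYP/def2-SVP this step's barrier is 37.1 kcal/mol, at B3LYP-D3(BJ)/def2-SVP 36.7 kcal/mol: a move by -0.4 kcal/mol. That move has a median of -0.3 kcal/mol in its class (213 steps computed alike) and runs from -0.6 kcal/mol to -0.2 kcal/mol in eight of ten: this step lies inside that span. Between B3LYP/def2-SVP and B3LYP-D3(BJ)/def2-SVP the class's median move is small, -0.3 kcal/mol: on a next step of this class computed alike it is the allowance that counts: 0.3 kcal/mol around the barrier at B3LYP/def2-SVP with the median added, as in eight of ten or more of these steps. For this step the sum is 36.8 kcal/mol and the barrier at B3LYP-D3(BJ)/def2-SVP 36.7 kcal/mol: 0.1 kcal/mol apart, within the allowance; with nothing added the two barriers lie 0.4 kcal/mol apart; this step is one of the 213 steps counted.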